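The reaction as drawn is `C[CH:1]=[O:3].C=[C:4](C)[CH2:9][NH2:7]>>[NH:7]=[CH2:9].C=[C:4](C)[CH:1](C)[OH:3]`: a methyl group and a hydrogen sit on the aldehyde carbon C1, while the alkene carbon C4 of the other molecule bears a methyl group, a methylene end and the methylene carbon C9, which links it to the amine nitrogen N7.

What changes in this step is this: a carbon-carbon bond forms, a hydrogen-oxygen bond forms, a carbon-carbon bond breaks, a hydrogen-nitrogen bond breaks, a carbon-nitrogen single bond becomes a double bond and a carbon-oxygen double bond becomes a single bond; the class of this step holds steps that start from two molecules, taken from a public data set and computed anew, that share one pattern of such changes with it. In the steps of one class the same bonds change and the same ones share an atom; the members have at most 10 non-hydrogen atoms.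

One partner is acetaldehyde, with its carbon-oxygen double bond between C1 and O3. The other is a primary amine, and H7 is one of the two hydrogens on N7. C4 is the carbon that changes partners: C4-C9 breaks and C1-C4 forms, joining the two carbon skeletons at the aldehyde carbon. H7 changes partners too: N7-H7 breaks and O3-H7 forms. C9-N7 rises to a double bond, and C1-O3 drops to a single bond. At the saddle point the reacting atoms form a ring of six atoms: C1, C4, C9, N7, H7 and O3. Two molecules result. One is the small imine, where N7 now bears one hydrogen and a double bond to C9. The other is a secondary alcohol, where C1 bears the alkene carbon C4 and O3 bears the former H7.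

On geometries from B3LYP-D3(BJ)/def2-SVP throughout: electronic energies in the gas phase, with barriers from the separated molecules. At B3LYP/def2-SVP this step's barrier is 57.1 kcal/mol, at B3LYP-D3(BJ)/def2-SVP 50.0 kcal/mol: a move by -7.1 kcal/mol. Its class, 98 steps computed alike, has a median of -7.1 kcal/mol for that change, with eight of ten from -8.4 kcal/mol to -5.4 kcal/mol: this step lies inside that span. For a next step of this class computed alike, add the class's median to its barrier at B3LYP/def2-SVP and allow 1.7 kcal/mol either way for the barrier at B3LYP-D3(BJ)/def2-SVP: in the class itself that held for eight of ten or more of the steps. For this step the sum of 57.1 kcal/mol and the median is 50.0 kcal/mol; the barrier at B3LYP-D3(BJ)/def2-SVP is 50.0 kcal/mol, 0.0 kcal/mol away, within the allowance; without the median the distance is 7.1 kcal/mol. This step is itself among the 98 steps counted.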